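`O=C[c:2]1nc[cH:4][n:7][n:5]1.COC(C[C:8]#[CH:1])OC`

As drawn, an aldehyde group sits on C2 of the ring on the left of `O=C[c:2]1nc[cH:4][n:7][n:5]1.COC(C[C:8]#[CH:1])OC>>COC(C[c:8]1[cH:4]cn[c:2](C=O)[cH:1]1)OC.[N:7]#[N:5]`, a hydrogen sits on C4 and another on C1 of the alkyne, and a methylene group sits on C8, where it carries a carbon bearing two methoxy groups. The step drawn here, read from left to right, is a Diels-Alder reaction of a triazine or pyridazine with an alkyne in which dinitrogen leaves in the same kinetic step. From the saddle point the path followed at this level leads down to the aromatic ring and dinitrogen and passes the bicyclic adduct's geometry without stopping at a minimum. The first reactant, `O=C[c:2]1nc[cH:4][n:7][n:5]1`, is a triazine: a six-membered ring of three carbon and three nitrogen atoms, with an aldehyde group as its one substituent. The second reactant, `[CH:1]#[C:8]CC(OC)OC`, is a terminal alkyne. In the triazine, C2 is bonded to N5 and to an unlabelled ring nitrogen, N5 is bonded to N7, and N7 is bonded to C4, whose other ring neighbour is an unlabelled carbon. In the alkyne, C1 and C8 are joined by a triple bond. Two molecules stand on the product side. The first, `COC(C[c:8]1[cH:4]cn[c:2](C=O)[cH:1]1)OC`, is a pyridine: a six-membered ring with one nitrogen atom, bearing an aldehyde group and a dimethoxyethyl group. The second, `[N:7]#[N:5]`, is dinitrogen, made up of N5 and N7 and drawn with a triple bond. Two bonds form, C2-C1 and C4-C8. Two bonds break, C2-N5 and N7-C4. In the new ring, C1 lies between C2 and C8, C8 lies between C1 and C4, and the ring nitrogen is bonded to C2. The dimethoxyethyl group stands on C8. One set of geometries, optimised at B3LYP-D3(BJ)/def2-SVP, serves both levels; the energies are electronic, in the gas phase; each reaction energy is taken between the separate, relaxed molecules of the two sides. For this step the calculation gives a reaction energy of -104.5 kcal/mol at M06-2X/def2-TZVP and of -106.0 kcal/mol at ωB97M-V/def2-TZVP; the shift is -1.5 kcal/mol. In this class, with 156 steps counted, shifts run from -2.0 kcal/mol to -0.8 kcal/mol in eight cases of ten, with a median of -1.3 kcal/mol; this step, one of those counted, lies inside that span. For a further step in this class, the class's rule gives its reaction energy at ωB97M-V/def2-TZVP as the one at M06-2X/def2-TZVP less 1.3 kcal/mol, allowing 0.7 kcal/mol (how far the span above reaches from its median); it is the shift's spread that the margin measures: how near either level comes to the true value is another matter. On this step: -104.5 kcal/mol less 1.3 kcal/mol gives -105.8 kcal/mol, where ωB97M-V/def2-TZVP gives -106.0 kcal/mol, a gap of 0.2 kcal/mol, inside the margin.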